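`C[C:8]1(C)[C:4](=O)[O:2][C@H:9]1c1ncco1`

The bonds to watch are C8-C9, O2-C4, C8-C4 and C9-O2, and all four sit in this one line of structures: `C[C:8]1(C)[C:4](=O)[O:2][C@H:9]1c1ncco1>>C[C:8](C)=[C:4]=O.c1coc([CH:9]=[O:2])n1`. As drawn, from left to right, this step is a [2+2] cycloreversion of a beta-lactone to a ketene and a carbonyl compound.

Take the starting material, `C[C:8]1(C)[C:4](=O)[O:2][C@H:9]1c1ncco1`. It is a lactone whose ring holds four atoms; going round, they are C4, O2, C9 and C8, and C8 is bonded back to C4. C4 is the carbonyl carbon, with its carbonyl oxygen outside the ring, and O2 is the ester oxygen inside the ring. C8 carries two methyl groups and no hydrogen, so it is a quaternary carbon. C9 carries one hydrogen and an oxazole ring, and it is the one stereocentre of the molecule. The oxazole is joined to C9 through the ring carbon that stands between its nitrogen and its oxygen.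

Now take the lactone apart with a pencil, the way I would plan a disconnection. Two bonds break: C8-C9, which joins the two ring carbons that carry the substituents, and O2-C4, the single bond between the carbonyl carbon and the ester oxygen. These two bonds are all that ties the ketene part to the aldehyde part of the lactone. No pair of atoms that starts apart ends up joined.

The other two ring bonds stay and change character. C8-C4 rises to a double bond, and that fragment leaves as the ketene `C[C:8](C)=[C:4]=O`. In it, C4 still holds its carbonyl oxygen and now has a double bond on each side, while C8 keeps its two methyl groups. C9-O2 rises to a double bond, and that fragment leaves as the aldehyde `c1coc([CH:9]=[O:2])n1`. Its carbonyl carbon C9 still bears its hydrogen and the oxazole ring, and C9 is no stereocentre in this product. The bonds of the oxazole ring are drawn the same on both sides. One neutral molecule goes in and two neutral molecules come out.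

A bond's progress is the share made of its change in Wiberg bond order from end to end of the path; the energies, electronic, in the gas phase, at B3LYP-D3(BJ)/def2-SVP, count from the minimum at the reactant end of the path. 55.0 kcal/mol is the barrier, +27.2 kcal/mol the reaction energy. At the saddle point C8-C9 measures 2.42 Å (bond order 0.24) and O2-C4 measures 1.80 Å (bond order 0.41). The 143 steps of its class, computed alike, have a median of 62% for how far the two breaking bonds have come at the saddle point, and eight of ten lie between 55% and 68%; here it is 67% on the mean: this step lies at the upper edge of that span, within a point of its end. Halved at the median of their reaction energies, +25.4 kcal/mol, these steps show a median of 57% at the saddle points of the less uphill half and of 65% in the other half: in this class the bonds have come less far at the saddle points of the less uphill steps; this step is of the more uphill half. Over 87 classes computed alike the classes' saddle points lie at a median of 27% in the most downhill third of the classes, by their median reaction energies (-107.9 kcal/mol to -31.5 kcal/mol), of 39% in the middle third and of 51% in the third at the uphill end (-9.5 kcal/mol to +39.7 kcal/mol); this step's class, at +25.4 kcal/mol, stands in the last third; for related steps textbooks know this direction, the more downhill the earlier the saddle point, as the Hammond postulate. A next step of this step's class has 7 points to allow for around the class's median: eight of ten or more of its steps keep within that; less far the less uphill that next step is. On the same geometries the more reliable ωB97M-V/def2-TZVP puts this step's barrier about 8 kcal/mol higher than B3LYP-D3(BJ)/def2-SVP does, which would make it about 63 kcal/mol. ωB97M-V/def2-TZVP also gives this step a reaction energy of +31.6 kcal/mol. At ωB97M-V/def2-TZVP the median reaction energy for this step's class would be about +28 kcal/mol in place of +25.4 kcal/mol.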